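A: As drawn: `[CH:5]([C@H]1C[C@@H]2C=C[C@H]1C2)=[O:3].[OH:7][C:9](=O)[C@@H]1CCC[N:10]1[C:6]1=[CH:2]CCCC1>>[C@H]1(CCC/[N+:10]1=[C:6]1\CCCC[C@@H:2]1[C@@H:5]([C@@H]1[C@H]2C=C[C@H](C2)C1)[OH:3])[C:9](=O)[O-:7]`. C5 is an aldehyde carbon bearing O3, and it sits on a bicyclic ring frame. C2 is a ring carbon double-bonded to C6, C6 bears N10 of the proline ring, and the carboxylic acid on that ring holds H7 on O7.

B: What kind of step is this?

A: The change drawn is an addition of a proline enamine to an aldehyde.

B: Which bonds change?

A: C5-C2 forms, O3-H7 forms and H7-O7 breaks. N10-C6 becomes a double bond, while C6-C2 and O3-C5 drop to single bonds. The product carries a positive N10 and a negative O7.

B: How high should the barrier be, judged from the structures alone?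

A: The forecaster reasoned that the acid would activate the carbonyl during the attack, so no free alkoxide should form. It thought the separation of charge would be costly in the gas phase, but that close contact of the two charged ends should offset it. The forecaster reasoned that attraction between the two molecules should cancel much of the intrinsic barrier. The saddle point should then lie above the separated molecules.

B: And the energy of the whole step?

A: The forecaster argued that trading a carbon-oxygen pi bond and a carbon-carbon pi bond for a carbon-carbon sigma bond and an alcohol should release energy. Creating a zwitterion in the gas phase would pay part of that back. The forecaster expected the carboxylate beside the positive nitrogen to stabilise the product, so the step should run downhill on balance.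

B: What does the calculation say?

A: Barriers start from the isolated molecules, as gas-phase electronic energy, unless noted. Both energies and geometries were taken from a neural network potential named OrbMol v2. The calculation shows a 5.0 kcal/mol barrier in electronic energy above the separated molecules. The blind guess of 5.0 kcal/mol for the barrier in electronic energy above the separated molecules was right to the printed digit. One starting conformer lies behind the barrier.

B: Now free energy, with low modes after Grimme. What is that treatment?

A: Each vibration counts as something between a plain oscillator and a free rotor, and the softer the vibration, the closer to the rotor. The barrier measured from the isolated molecules rises by 16.1 kcal/mol when free energy (298 K and 1 atm, low modes treated after Grimme) is used instead of electronic energy. The step then faces a 21.1 kcal/mol barrier in free energy above the isolated molecules.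

B: And counted from the two partners once they are bound to each other?

A: That count has a 12.8 kcal/mol barrier in electronic energy above the complex of both partners. From the two partners' complex the electronic barrier is 7.8 kcal/mol higher than from the separated molecules. Beside it stands a 14.3 kcal/mol barrier in free energy above the partners' complex.

B: Where does the step lead?

A: This step has a -11.5 kcal/mol reaction energy in electronic energy between the separate, relaxed molecules of the two sides. The blind guess of -9.0 kcal/mol for the reaction energy in electronic energy between the separated, relaxed molecules of the two sides proved 2.5 kcal/mol too high. It also shows a -3.6 kcal/mol reaction energy in electronic energy from start to end of the path (the zero here is the complex, not the separate molecules). The potential was built to copy ωB97M-V in def2-TZVPD. The energy of the saddle point was lowered by three tenths of a kcal/mol, a shift fitted to DFT on related steps. Zero-point energy is left out of the electronic energies, while a hydrogen moves in this step.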